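In the drawing `[CH:3]#[CH:2].c1ccc2c(c1)O[B:7]([Br:9])O2>>c1ccc2c(c1)O[B:7](/[CH:3]=[CH:2]\[Br:9])O2`, C3 and C2 each carry one hydrogen and no other group, while B7 carries Br9 and two oxygens. The step drawn here, read from left to right, is a haloboration of an alkyne, boron and the halogen adding to one side over four centres. The left side holds two molecules. The first, `[CH:3]#[CH:2]`, is acetylene, with C3 and C2 joined by a triple bond. The second, `[Br:9][B:7]1Oc2ccccc2O1`, is a cyclic boron bromide. Its boron stands in a five-membered ring made up of the boron, two oxygens and two neighbouring carbons of a benzene ring. The right side holds one molecule, `[Br:9]/[CH:2]=[CH:3]\[B:7]1Oc2ccccc2O1`, an alkene with a bromine on one carbon and the boron ring on the other. Two bonds are new there, C3-B7 and C2-Br9. One bond is gone, B7-Br9, as the bromine passes from boron to carbon. C3-C2 drops to a double bond. In the product, C3 carries B7 and one hydrogen, and C2 carries Br9 and one hydrogen, with B7 and Br9 drawn on the same side of that double bond. B7 has three bonds on each side of the step, with C3 taking the place of Br9. No atom carries a formal charge on either side. A reaction energy is the difference between the separate, relaxed molecules of the two sides; electronic energies in the gas phase are used throughout; one set of geometries, optimised at B3LYP-D3(BJ)/def2-SVP, serves both levels. From B3LYP-D3(BJ)/def2-SVP to ωB97M-V/def2-TZVP this step's reaction energy goes from -29.1 kcal/mol to -23.7 kcal/mol: a shift of +5.4 kcal/mol. Among the 62 steps counted for this class, the median shift is +3.8 kcal/mol, with eight of ten between +2.6 kcal/mol and +4.3 kcal/mol; among those counted, this step lies over that span. For a further step of this class, the reaction energy at ωB97M-V/def2-TZVP is estimated as the one at B3LYP-D3(BJ)/def2-SVP plus 3.8 kcal/mol, give or take 1.2 kcal/mol (how far that span reaches from its median); it is the shift's spread that the margin measures: how near either level comes to the true value is another matter. Applied to this step, the rule turns -29.1 kcal/mol into -25.3 kcal/mol (plus 3.8 kcal/mol), where ωB97M-V/def2-TZVP gives -23.7 kcal/mol, 1.6 kcal/mol away, outside the margin.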